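Starting point, the step as drawn: `COC[NH2+:3][BH3-:1].Clc1ccc([N:2]=[CH2:5])cc1>>COC[NH:3][BH2:1].Clc1ccc([NH:2][CH3:5])cc1`.

The forecaster's first thought on seeing the structures was that H1 should leave B1 as a hydride for C5 while H3 should leave N3 as a proton for N2. It pictured one cyclic arrangement of B1, H1, C5, N2, H3 and N3, with a single step from start to finish. The methoxymethyl group on N3 should make H3 a little more acidic and should leave H1 a little less rich. The forecaster reasoned that the para-chlorophenyl group on N2 would make C5 a somewhat better hydride acceptor. The same group should also draw the lone pair of N2 into the ring, and that should lower its basicity. The proton transfer to N2 should therefore lag behind the hydride transfer. The forecaster concluded that B1-H1 should be clearly stretched at the transition state and that H3-N3 should have only begun to lengthen. For the height of the climb, the forecaster reasoned that the cyclic arrangement would let charge flow and that no full ion would need to form. It judged that a reasonably exothermic step with an anionic boron donor and a polarized acceptor should fix that height, counted from the separated molecules. The forecaster judged that a hydride transfer well under way and a proton transfer only started would make the overall geometry central.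

Back to the drawing. N3 carries the methoxymethyl group, two hydrogens and B1, and B1 carries three hydrogens. N2 is doubly bonded to C5 and carries the para-chlorophenyl group. H3-N2 and H1-C5 form, and H3-N3 and B1-H1 break.

The step drawn here, read from left to right, is a transfer of two hydrogens from an amine borane to an imine.

Partner A is `[BH3-:1][NH2+:3]COC`, which bears B1, N3, H3 and H1, and partner B is `[CH2:5]=[N:2]c1ccc(Cl)cc1`, which bears N2 and C5.

Now the geometry, starting from the bond at N3. The calculation has H3-N3 measuring 1.03 Å at the reactant end of the path and H3-N3 measuring 1.18 Å at the transition state. The forecast of 1.18 Å for H3-N3 proved exactly right, which counts as a hit.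

On the boron side, the optimised structure has B1-H1 measuring 1.23 Å at the reactant end of the path and B1-H1 measuring 1.42 Å at the transition state. The forecast of 1.38 Å for B1-H1 proved 0.04 Å too short, which counts as a hit.

The receiving atoms come next, with H3-N2 measuring 1.45 Å and H1-C5 measuring 1.32 Å. These bonds end up as H3-N2 measuring 1.01 Å at the product end of the path and H1-C5 measuring 1.10 Å.

Lengths alone leave open how far each bond has come, so I need a common scale. By bond order is meant the Wiberg bond order in the IAO basis, by charge the IAO charge, at B3LYP-D3(BJ)/def2-SVP. On the forming side, H3-N2 has covered 30% of the way to its product bond order at the transition state, and H1-C5 has covered 53% of the way to its product bond order. On the breaking side, H3-N3 has covered 31% of the way to its product bond order, and B1-H1 has covered 55% of the way to its product bond order. On average the four forming and breaking bonds stand at 42% of their change in bond order. The saddle point has a synchronicity of 0.82 at the transition state. The blind forecast that the transition state would be central holds: the saddle point is central.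

Charges, each atom taken at both points. Boron pairs B1 with a charge of -0.36 e at the reactant end of the path with B1 with a charge of -0.16 e at the transition state. For the hydrogen travelling to carbon the pair is H1 with a charge of -0.06 e at the reactant end of the path and H1 with a charge of 0.06 e at the transition state. The imine nitrogen shows N2 with a charge of -0.26 e at the reactant end of the path and N2 with a charge of -0.41 e at the transition state.

Then the frontier orbitals. Partner A has the HOMO of partner A at -7.4 eV at B3LYP-D3(BJ)/def2-SVP and the LUMO of partner A at 0.4 eV at B3LYP-D3(BJ)/def2-SVP. Partner B has the HOMO of partner B at -6.4 eV at B3LYP-D3(BJ)/def2-SVP and the LUMO of partner B at -1.5 eV at B3LYP-D3(BJ)/def2-SVP. Across the pair, the gap from the HOMO of partner B to the LUMO of partner A at B3LYP-D3(BJ)/def2-SVP, 6.8 eV, is larger than the gap from the HOMO of partner A to the LUMO of partner B at B3LYP-D3(BJ)/def2-SVP, 5.9 eV.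

Energies last, and the convention goes down here once. Energies are given in electronic energy at ωB97X-D/def2-TZVP//B3LYP-D3(BJ)/def2-SVP in the gas phase and a barrier is counted from the separated molecules, unless something else is named. Getting the two molecules into shape comes at a price: the electronic distortion energy of partner A at B3LYP-D3(BJ)/def2-SVP in the gas phase, 26.3 kcal/mol, is larger than that of partner B, 12.8 kcal/mol. Against that price stands an electronic interaction energy of -39.1 kcal/mol between the two distorted partners at the transition state at B3LYP-D3(BJ)/def2-SVP in the gas phase. The whole step comes with a reaction energy of -35.8 kcal/mol at ωB97X-D/def2-TZVP//B3LYP-D3(BJ)/def2-SVP in the gas phase, in electronic energy, between the separate, relaxed molecules of the two sides.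

Now the climb itself. With the saddle point and the minima on both sides kept as optimised at B3LYP-D3(BJ)/def2-SVP, the barrier in electronic energy above the separated molecules in the gas phase comes to 3.7 kcal/mol at M06-2X/6-31G(d), 4.1 kcal/mol at ωB97X-D/6-311+G(d,p) and 5.7 kcal/mol at ωB97X-D/def2-TZVP. The blind forecast of 16.0 kcal/mol for the barrier in electronic energy above the separated molecules at ωB97X-D/def2-TZVP//B3LYP-D3(BJ)/def2-SVP in the gas phase proved 10.3 kcal/mol too high.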